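`CCC(=O)C(C)(C)[c:9]1[n:3][s:5][c:4](=O)[o:6]1>>CCC(=O)C(C)(C)[C:9]#[N+:3][S-:5].O=[C:4]=[O:6]`

`COC(=O)C(C)(C)[c:9]1[n:3][s:5][c:4](=O)[o:6]1>>COC(=O)C(C)(C)[C:9]#[N+:3][S-:5].O=[C:4]=[O:6]`

The two reactions drawn here belong to one class: read from left to right, each is a loss of carbon dioxide from a 1,3,4-oxathiazol-2-one to a nitrile sulfide.

Both starting molecules share a five-membered ring with a carbonyl in it, and that ring is attached to a quaternary carbon carrying two methyl groups. In the propanoyl member and the methoxycarbonyl member alike, the ring runs C9, N3, S5, C4, O6 and back to C9. C4 bears the exocyclic carbonyl oxygen, and C9 bears the quaternary carbon. Two bonds break, C9-O6 and S5-C4, and the ring splits into two molecules. C4-O6 rises to a double bond, and C4 leaves with O6 and its exocyclic oxygen as carbon dioxide. The other product has C9-N3 drawn as a triple bond, with S5 as a terminal atom on N3; the formal charges are plus on N3 and minus on S5. This product keeps the quaternary carbon on C9. The one change is the remaining group on that quaternary carbon. The propanoyl member has a ketone carbonyl bearing an ethyl group there, and the methoxycarbonyl member has an ester carbonyl bearing a methoxy group. Each is attached through its carbonyl carbon, with the quaternary carbon between it and C9, so it sits neither on a reacting atom nor next to one.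

Either member's barrier starts from the reactant at its lowest located minimum; the numbers compared are barriers at B3LYP-D3(BJ)/def2-SVP in the gas phase; gaps of 1.0 kcal/mol or less are left uncalled; no structure is optimised anew for the other kind of energy: geometries and harmonic frequencies are those of B3LYP-D3(BJ)/def2-SVP; the zero-point-corrected energy is the electronic energy plus the zero-point energy of the harmonic vibrations.

In electronic energy one finds a barrier of 31.9 kcal/mol for the propanoyl member and of 33.2 kcal/mol for the methoxycarbonyl member; between the two lies a gap of 1.3 kcal/mol, the propanoyl member being the lower.

In the zero-point-corrected energy the calculation gives 29.9 kcal/mol for the propanoyl member and 31.2 kcal/mol for the methoxycarbonyl member: the two lie 1.3 kcal/mol apart, and the propanoyl member has the lower barrier.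

Going from electronic energy to the zero-point-corrected energy, the barrier of the propanoyl member moves by -2.0 kcal/mol, that of the methoxycarbonyl member by -2.0 kcal/mol: taken as the methoxycarbonyl member's barrier less the propanoyl member's, the gap is +1.3 kcal/mol before the change and after, no move to the tenth.

Among 189 counted pairs that 157 reactions of the class form, 2.1 kcal/mol is the median size of a barrier's move and 0.1 kcal/mol that of a gap's; eight of ten gaps move by 0.1 kcal/mol or less; counted over the 73 pairs whose gap is called in electronic energy: the same order in the zero-point-corrected energy in 69, the other order in none, too close to call in 4; this pair is one of those counted.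

Turning to a further pair of the class, the estimate of the gap in the zero-point-corrected energy is the gap in electronic energy, to within 0.1 kcal/mol in eight cases of ten; against a gap's 0.1 kcal/mol, a barrier's own median move is 2.1 kcal/mol: twice as much or more; these numbers are on the change of the kind of energy alone, not on how true the harmonic treatment is.

This pair's own move of the gap, 0.0 kcal/mol, lies within the 0.1 kcal/mol of eight in ten; the pair's order holds: the propanoyl member has the lower barrier in electronic energy and in the zero-point-corrected energy.

How often such an estimate holds was counted on some computed cases of the class; for further cases it may hold less often.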